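Let us start with what is on the board. The reactant is `COC[C@@H](C)O`, and with labels it reads `CO[CH2:7][C@@H:9](C)[OH:8]`. C7 is a methylene carbon that carries a methoxy group on one side and C9 on the other. C9 carries a methyl group, the hydrogen H9 and the hydroxyl oxygen O8, which in turn holds H8. The products are the ketone `COCC(C)=O` and dihydrogen.

Now we read the bookkeeping off the drawing. The dihydrogen is built from H7, which comes off C7, and H8, which comes off O8. So C7-H7 breaks, O8-H8 breaks, and H7-H8 forms. That leaves C7 short of a hydrogen, and H9 moves across from the neighbouring carbon: C9-H9 breaks and C7-H9 forms. C9-O8 rises to a double bond. The reacting atoms at the transition state form a ring of six atoms.

What would one say with the structures alone? The forecaster reasoned that squeezing two hydrogens together while their old bonds stretch is costly, and it reasoned that a hydrogen shift between adjacent carbons on top of this should raise the cost further. It thought that the methoxy group and the methyl group could help only slightly against the breaking of three bonds at once, so it expected a very high barrier. The forecaster judged the products to lie above the reactant, and it expected a late transition state for that reason. It expected C7-H7 and O8-H8 to stretch while H7 and H8 were still apart, so that H7-H8 would form afterwards. The forecaster pictured the shift of H9 as a second stage that would complete beyond the barrier.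

Now we walk the path. We write two conventions in the corner of the board: unless something else is named, an energy here is an electronic energy at B3LYP-D3(BJ)/def2-SVP in the gas phase, and a barrier is counted from the minimum at the reactant end of the path; and by bond order is meant the Wiberg bond order in the IAO basis.

Where does the top of the path sit? The transition state comes at 40% of the stretch of the path in which the bonds change. At that point we look at the two hydrogens that are leaving and at how H9 stands between its two carbons: 40% into the stretch of the path in which the bonds change, the electronic energy at B3LYP-D3(BJ)/def2-SVP in the gas phase stands at 85.7 kcal/mol above the minimum at the reactant end of the path; H7-H8 is 0.86 Å long (bond order 0.74), C7-H9 is 1.89 Å long (0.12), C7-H7 is 2.15 Å long (0.14), C9-H9 is 1.15 Å long (0.76), O8-H8 is 1.59 Å long (0.20). On the position of the saddle point, the blind forecast that the transition state would be late does not hold: judged by how far the bond changes have come, the transition state is central.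

How high is that? For the climb we have a barrier in electronic energy above the minimum at the reactant end of the path at B3LYP-D3(BJ)/def2-SVP in the gas phase that comes to 85.7 kcal/mol. On the same geometries, the second level yields a barrier in electronic energy above the minimum at the reactant end of the path at ωB97M-V/def2-TZVP//B3LYP-D3(BJ)/def2-SVP in the gas phase that comes to 91.9 kcal/mol. As for the height, the blind forecast of 95.0 kcal/mol for the barrier in electronic energy above the minimum at the reactant end of the path at B3LYP-D3(BJ)/def2-SVP in the gas phase lies 9.3 kcal/mol over the calculated value.

Next we ask about the sequence of the bond changes. Between the dihydrogen bond and the arriving hydrogen on C7, along the path H7-H8 changes before C7-H9. For the two bonds to H9, along the path C9-H9 and C7-H9 change together. The blind forecast that C7-H7 would change before H7-H8 along the path has the numbers leaning in its favour: the bond orders at the transition state put C7-H7 ahead, though the lead is not large enough on every measure for a firm call.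

Past the top, the atom to watch is H9, and we want to see where it stands between C9 and C7. What do the bonds of the departing dihydrogen look like there? In the calculation, 75% into the stretch of the path in which the bonds change, the electronic energy at B3LYP-D3(BJ)/def2-SVP in the gas phase stands at 74.7 kcal/mol above the minimum at the reactant end of the path; H7-H8 is 0.77 Å long (bond order 0.95), C7-H9 is 1.49 Å long (0.45), C7-H7 is 2.61 Å long (0.01), C9-H9 is 1.34 Å long (0.39), O8-H8 is 2.00 Å long (0.04).

One question is left on the board, whether all this counts as one event or as two. Regarding the shape of the path, the blind forecast that the path would run in two stages does not hold: along the path the bonds change in one stage.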